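The nitro member is drawn as `O=[N+]([O-])/[CH:6]=[CH:7]/[CH:9]=[CH2:5].Brc1ccc(C[CH:3]=[O:1])cc1>>O=[N+]([O-])[C@H:6]1[CH:7]=[CH:9][CH2:5][O:1][C@@H:3]1Cc1ccc(Br)cc1`. The diene `[CH2:5]=[CH:9]/[CH:7]=[CH:6]/[N+](=O)[O-]` carries a nitro group on its terminus C6, and the aldehyde `[O:1]=[CH:3]Cc1ccc(Br)cc1` carries a bromobenzyl arm on its carbonyl carbon C3. The hydrogen member starts from the plain diene `[CH2:6]=[CH:7][CH:9]=[CH2:5]`, with hydrogen on C6 and the same aldehyde. The group that varies stands on an atom that gains a bond.

What must change in the drawing? C6-C3 forms and C5-O1 forms, C3-O1, C6-C7 and C5-C9 drop to single bonds, and C7-C9 rises to a double bond. The product `O=[N+]([O-])[C@H]1C=CCO[C@@H]1Cc1ccc(Br)cc1` has a ring of six atoms.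

What should the group on C6 do to the barrier? The forecaster reasoned that C6 would act as the nucleophilic partner toward C3. The forecaster argued that a nitro group on C6 would withdraw electron density from exactly that carbon and would weaken the principal stabilising interaction. The forecaster expected the hydrogen member to have the lower barrier, and it guessed a definite size for the gap.

The setting, unless another is named: electronic energy, ωB97M-V/def2-TZVP//B3LYP-D3(BJ)/def2-SVP, the gas phase, with a barrier measured from the separated molecules. The blind forecast that the hydrogen member would have the lower barrier does not hold: the barrier in electronic energy above the separated molecules at ωB97M-V/def2-TZVP//B3LYP-D3(BJ)/def2-SVP in the gas phase for the nitro member, 20.5 kcal/mol, is lower than that for the hydrogen member, 24.4 kcal/mol. On the size of the gap, the blind forecast of 4.0 kcal/mol for the gap by which the hydrogen member would lie below the other, both barriers taken in electronic energy above the separated molecules at ωB97M-V/def2-TZVP//B3LYP-D3(BJ)/def2-SVP in the gas phase, came out 7.9 kcal/mol too large. From the hydrogen member to the nitro member, the barrier in electronic energy above the separated molecules at ωB97M-V/def2-TZVP//B3LYP-D3(BJ)/def2-SVP in the gas phase of the nitro member lies 3.9 kcal/mol below that of the hydrogen member.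

What does each transition state look like? In both members the reacting atoms form a ring of six atoms, and the shape is exo. The group stands on C6. The bond to ask about next is C6-C3. C6-C3 at the transition state of the nitro member, 2.16 Å, is longer than that bond at the transition state of the hydrogen member, 2.05 Å. The other forming bond is C5-O1, at the opposite terminus of the diene. C5-O1 at the transition state of the nitro member, 1.93 Å, is shorter than that bond at the transition state of the hydrogen member, 2.05 Å.

How far has each bond come, and how evenly? Here by bond order is meant the Wiberg bond order in the IAO basis, at B3LYP-D3(BJ)/def2-SVP. For the two forming bonds as a pair, the mean share of their change in bond order that the two forming bonds have made at the transition state of the hydrogen member, 42%, and that at the transition state of the nitro member, 42%, are about the same. Within the nitro member, C5-O1 and C6-C3 are about equally far along at the transition state of the nitro member. The evenness of the change has its own measure: the synchronicity at the transition state of the hydrogen member, 0.86, is smaller than that at the transition state of the nitro member, 0.97. As for the place on the path, the transition state is central in both members.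

Where does the step end? The reaction energy in electronic energy between the separate, relaxed molecules of the two sides at ωB97M-V/def2-TZVP//B3LYP-D3(BJ)/def2-SVP in the gas phase for the hydrogen member, -28.8 kcal/mol, and that for the nitro member, -29.5 kcal/mol, are about the same.

And with the energies taken from the geometry calculation itself? The barrier in electronic energy above the separated molecules at B3LYP-D3(BJ)/def2-SVP in the gas phase for the nitro member, 13.6 kcal/mol, is lower than that for the hydrogen member, 18.5 kcal/mol.

Does the C6-C3 distance at the transition state go along with the barrier here?

In this pair the lower barrier in electronic energy above the separated molecules at ωB97M-V/def2-TZVP//B3LYP-D3(BJ)/def2-SVP in the gas phase goes with the longer C6-C3 distance at the transition state.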